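`COc1ccc([C:8]#[N+:1][N-:5]C)cc1.CS[C:2]#[CH:9]`

The two bonds to make are C8-C2 and N5-C9, and the drawing of `COc1ccc([C:8]#[N+:1][N-:5]C)cc1.CS[C:2]#[CH:9]>>COc1ccc(-[c:8]2[n:1][n:5](C)[cH:9][c:2]2SC)cc1` has none to break. The step drawn here, read from left to right, is a 1,3-dipolar cycloaddition of a nitrile imine to an alkyne.

Start with the left side. C8 carries the methoxyphenyl ring and sits in a triple bond to N1, which bears the formal plus charge. N5 is bonded to N1, bears the formal minus charge and holds a methyl group. So C8, N1 and N5 form a chain of three atoms, with C8 and N5 at its two ends. In the other partner, C2 and C9 share a triple bond; C2 holds the sulfur with its methyl group, and C9 holds the terminal hydrogen. The two ends of the chain are the atoms that get new bonds: C8 goes to C2, the sulfur-bearing carbon, and N5 goes to C9, the carbon with the hydrogen.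

The right side of the drawing holds a five-membered ring with two neighbouring nitrogens. From C8 the ring runs through N1, N5, C9 and C2, and closes back on C8. C8 keeps the methoxyphenyl ring, C2 keeps the sulfur, N5 keeps its methyl group, and C9 keeps its hydrogen. C8-N1 and C2-C9 are triple bonds on the left and ring bonds on the right. No formal charge is left on the right side. The methoxy group and the methyl group on sulfur stand alike on both sides.

Now to the calculation. The setting, unless another is named: electronic energy, B3LYP-D3(BJ)/def2-SVP, the gas phase, with a barrier measured from the complex of the two partners. Bond orders are Wiberg bond orders in the IAO basis. Along the path the bonds change in one stage.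

Where does the transition state lie? The transition state lies at 22% of the stretch of the path in which the bonds change. How high is it? The climb to it comes out as a barrier of 6.8 kcal/mol at B3LYP-D3(BJ)/def2-SVP in the gas phase, in electronic energy, above the complex of the two partners. The same climb comes out as a barrier of 8.4 kcal/mol at ωB97M-V/def2-TZVP//B3LYP-D3(BJ)/def2-SVP in the gas phase, in electronic energy, above the complex of the two partners. How far along is the transition state? Early or late is judged here by the bond orders: on average the two forming bonds have come 15% of their way at the transition state (early under 40%, late over 60%), which makes it early; the place on the way, in per cent of the stretch, is a second measure.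

What lengths and bond orders do C8-C2 and N5-C9 show along the path? For these two, at 25% of the stretch of the path in which the bonds change, the electronic energy at B3LYP-D3(BJ)/def2-SVP in the gas phase is 6.7 kcal/mol above the complex of the two partners, with C8-C2 at 2.45 Å (bond order 0.20), N5-C9 at 2.25 Å (0.25). Then the same two bonds, C8-C2 and N5-C9: at 97% of that stretch the energy is -80.6 kcal/mol, with C8-C2 at 1.51 Å (bond order 1.18), N5-C9 at 1.41 Å (1.17).

From the point at 97% of that stretch the energy has 23.4 kcal/mol yet to fall to the minimum at the product end of the path. The whole step comes to a reaction energy of -104.0 kcal/mol at B3LYP-D3(BJ)/def2-SVP in the gas phase, in electronic energy, between the minima at the two ends of the path.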